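`Fc1ccc([N:6]=[N+:7]=[N-:4])cc1.C[C:1](C)=[CH2:8]>>C[C:1]1(C)[N:6](c2ccc(F)cc2)[N:7]=[N:4][CH2:8]1`

`C[N:6]=[N+:7]=[N-:4].C[C:1](C)=[CH2:8]>>C[N:6]1[N:7]=[N:4][CH2:8][C:1]1(C)C`

Each of the two reactions drawn here, read from left to right, is a 1,3-dipolar cycloaddition of an azide to an alkene.

In both the 4-fluorophenyl member and the methyl member, the alkene partner is the same molecule: C1 carries two methyl groups and is double-bonded to C8, the methylene end. The azide in each member is a chain of three nitrogen atoms: N6 bears the substituent, N7 is the central atom with a formal positive charge, and N4 is the terminal atom with a formal negative charge. Two new bonds form in each reaction: N6-C1 joins the substituted nitrogen to the carbon with the two methyl groups, and N4-C8 joins the terminal nitrogen to the methylene carbon. No bond breaks outright. C1-C8 drops to a single bond. N6-N7 also drops to a single bond. The group that is changed sits on N6, an atom that gains a bond. In the 4-fluorophenyl member, N6 is attached to one carbon of a benzene ring, with fluorine on the para carbon; in the methyl member, N6 carries a methyl group. Each product is a neutral five-membered ring of N6, N7, N4, C8 and C1, with a double bond between N7 and N4.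

The zero of both barriers is the separated molecules; gaps of 1.0 kcal/mol or less are left uncalled; no structure is optimised anew for either level: the geometries are those of B3LYP-D3(BJ)/def2-SVP; all barriers here are electronic energies in the gas phase. The barriers at M06-2X/def2-TZVP are 22.5 kcal/mol for the 4-fluorophenyl member and 23.4 kcal/mol for the methyl member; the gap, 0.9 kcal/mol, is too close to call. At ωB97M-V/def2-TZVP the barrier is 19.9 kcal/mol for the 4-fluorophenyl member and 21.1 kcal/mol for the methyl member, a gap of 1.2 kcal/mol with the 4-fluorophenyl member as the lower. The barriers move by -2.6 kcal/mol for the 4-fluorophenyl member and by -2.3 kcal/mol for the methyl member between M06-2X/def2-TZVP and ωB97M-V/def2-TZVP; the gap, the methyl member's barrier less the 4-fluorophenyl member's, goes from +0.9 kcal/mol to +1.2 kcal/mol: a move of 0.3 kcal/mol. With 490 pairs of 505 reactions of this class counted, 2.3 kcal/mol is the median size of a barrier's move and 0.2 kcal/mol that of a gap's; eight of ten gaps move by 0.4 kcal/mol or less; among the 271 pairs with a called gap at M06-2X/def2-TZVP the order is the same at ωB97M-V/def2-TZVP for 256, the other way round for none and too close to call for 15; this pair is among those counted. With a further pair of the class in view, what the gap is at M06-2X/def2-TZVP serves as the estimate at ωB97M-V/def2-TZVP, and eight of ten stay within 0.4 kcal/mol of that; the barriers themselves move at least twice as far: 2.3 kcal/mol in the median against 0.2 kcal/mol; what is counted is what the change of level does to a pair's gap, not the error of either level. With 0.3 kcal/mol, the move of this pair's gap lies within the allowance of 0.4 kcal/mol; too close to call at M06-2X/def2-TZVP, the pair's order is called at ωB97M-V/def2-TZVP: the 4-fluorophenyl member has the lower barrier.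

How often such an estimate holds was counted on some computed cases of the class; for further cases it may hold less often.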